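Faced with the reaction `c1c2c(cccc2)nc(/[CH:1]=[CH:3]/C(c2cnccc2)=O)c1.C1[CH:4]=[CH:9][CH:2]=[CH:6]1.c1(Nc2c(c(=O)c2Nc2ccccc2)=O)ccccc1>>c1cccc2c1ccc(n2)[C@H:1]1[C@H:4]2C[C@H:6]([CH:2]=[CH:9]2)[C@@H:3]1C(=O)c1cccnc1.c1cc(ccc1)Nc1c(c(c1=O)=O)Nc1ccccc1`, the forecaster thought first that the diphenylsquaramide would stay unchanged. As drawn, the step is a Diels-Alder reaction of an unsaturated carbonyl compound with a squaramide beside it. In the drawn product, C1-C4 and C3-C6 form as new bonds. C3-C1, C4-C9 and C2-C6 each drop to a single bond, and C9-C2 rises to a double bond. The carbonyl group stands on C3, and the fused ring system with its nitrogen stands on C1.

The forecaster reasoned that the cyclopentadiene would act as the diene and the substrate's double bond as the dienophile. The ketone should make C1 electrophilic. The forecaster argued that the quinolinyl ring would pull in the opposite sense and make C3 somewhat electrophilic, but it judged that ring the weaker acceptor. The squaramide should strengthen the ketone's polarisation further. The largest lobe of the acceptor orbital should therefore sit on C1, so C1-C4 should be the shorter forming bond at the transition state. The forecaster expected the opposing substituents to limit the gap between the two lengths, and it expected the squaramide to restore much of that gap. The forecaster then guessed a length for each forming bond.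

The forecaster pictured the cyclopentadiene as a reactive and pre-organised diene. The forecaster assumed a reference with the diene stacked against the dienophile and the squaramide bound, and it reasoned that such a reference would raise the apparent barrier. The substituent on C1 should reduce reactivity because conjugation with the quinoline ring would be lost. Activation by the squaramide should lower the barrier. The forecaster weighed these effects against one another to reach its guess for the barrier.

OrbMol v2 (a neural network potential) supplied both energies and geometries. The potential imitates ωB97M-V/def2-TZVPD. Energies and geometries both carry a correction from a small network trained on related steps at the potential's target DFT level. Gas-phase electronic energy is meant, measured from the path's first minimum; in that minimum the molecules lie together as a single complex. For this step the computation yields a barrier that comes to 14.7 kcal/mol. The blind forecast of 16.0 kcal/mol for the barrier turned out 1.3 kcal/mol too high. The step also carries a -20.7 kcal/mol reaction energy between the path's two minima, with the products still together as one complex. The barrier is counted from a single arrangement and conformer of the partners, and a lower one may exist.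

Now the bonds themselves. GFN2-xTB yielded the Wiberg bond orders. The two alkene carbons of the substrate show a C3-C1 bond order of 1.37 at the transition state. Within the ring of the cyclopentadiene, the same structure has a C4-C9 bond order of 1.39, a C9-C2 bond order of 1.39 and a C2-C6 bond order of 1.51. The two forming bonds carry a C1-C4 bond order of 0.41 and a C3-C6 bond order of 0.19.

In the product the new bonds measure C1-C4 at 1.57 Å at the end of the path and C3-C6 at 1.58 Å at the path's product end. The optimised saddle point shows C1-C4 of length 2.03 Å. The guess of 2.08 Å for C1-C4 lay 0.05 Å too long. The other forming bond appears in that structure with a C3-C6 separation of 2.47 Å at the transition state. The forecast of 2.50 Å for C3-C6 ended up 0.03 Å too long. Not drawn is a hydrogen bond at all three points, from a hydrogen on nitrogen of the diphenylsquaramide to a carbonyl oxygen (two bonds from C3). A hydrogen bond that is not drawn joins another hydrogen on nitrogen of the diphenylsquaramide to a carbonyl oxygen (two bonds from C3) at all three points. The carbonyl group on the alkene lies under the diene (endo), and the other approach is not told here.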